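The forecaster thought of a chain of six atoms on seeing the structures. Those structures are `C[Si](C)(C)C/[CH:9]=[CH:4]/[O:3][CH2:1][C:2]#[CH:7]>>C[Si](C)(C)C[C@H:9]([CH:7]=[C:2]=[CH2:1])[CH:4]=[O:3]`. The chain runs from C9 through C4, O3, C1 and C2 to C7. As drawn, from left to right, this step is a propargyl Claisen-type [3,3]-sigmatropic rearrangement to an allene.

What has to change between the two sides? C9-C7 forms and O3-C1 breaks. C4-O3 rises to a double bond in the aldehyde of the product, and C9-C4 drops to a single bond. C1-C2 rises to a double bond in the allene, and C2-C7 drops to a double bond there. C9 carries a trimethylsilylmethyl group and a hydrogen, and C7 carries only a hydrogen.

How high should the climb be? The forecaster expected the group on C9 to act as an alkyl-type substituent. It expected at most a small lowering of the barrier from that group, relative to the unsubstituted parent. It reasoned that charge separation should be small in this kind of cyclic shift. The forecaster thought the unsubstituted alkyne end would add no cost at the forming bond. The forecaster reasoned that the linear alkyne must bend toward the forming bond and that this shift should be a bit harder than an allyl one. The forecaster inferred a single figure for the free-energy barrier from these points.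

What should the saddle point look like? The forecaster pictured a cyclic array in which both partial bonds would be long. It expected the oxygen-carbon bond to break somewhat ahead of the forming carbon-carbon bond. The forecaster guessed a length for each of these two bonds. The forecaster reasoned that the heavily downhill step would pull the saddle point somewhat toward the reactant. It concluded that the transition state would be central all the same.

Now the energies. What follows is free energy (low modes after Grimme, 1 atm) at ωB97M-V/def2-TZVP on geometries from B3LYP-D3(BJ)/def2-SVP in the gas phase wherever nothing else is named, with each barrier counted from the reactant at its lowest located minimum. For the climb from the reactant to the saddle point, the calculation gives a barrier of 29.0 kcal/mol in free energy (low modes after Grimme, 1 atm) above the reactant at its lowest located minimum at ωB97M-V/def2-TZVP//B3LYP-D3(BJ)/def2-SVP in the gas phase. The blind forecast of 29.0 kcal/mol for the barrier in free energy (low modes after Grimme, 1 atm) above the reactant at its lowest located minimum at ωB97M-V/def2-TZVP//B3LYP-D3(BJ)/def2-SVP in the gas phase was exactly right, which counts as a hit. The step as a whole comes with a reaction energy of -22.8 kcal/mol in free energy (low modes after Grimme, 1 atm) between the separate, relaxed molecules of the two sides at ωB97M-V/def2-TZVP//B3LYP-D3(BJ)/def2-SVP in the gas phase.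

How long are the two bonds at the saddle point? The ether linkage of the reactant shows an O3-C1 distance of 1.41 Å at the reactant end of the path. The optimised saddle point has an O3-C1 distance of 1.79 Å at the transition state. The forecast of 1.95 Å for O3-C1 was 0.16 Å too long. On the other side of the ring, the calculation places a C9-C7 distance of 2.20 Å. The forecast of 2.25 Å for C9-C7 was 0.05 Å too long, which counts as a hit. The new bond of the product shows a C9-C7 distance of 1.52 Å at the product end of the path.

What of the atoms themselves? The charges are IAO charges and the bond orders are of Wiberg's kind, in the IAO basis, at B3LYP-D3(BJ)/def2-SVP. For the oxygen, the calculation pairs O3 with a charge of -0.33 e at the reactant end of the path with O3 with a charge of -0.39 e at the transition state. For its carbon neighbour in the breaking bond, the pair is C1 with a charge of -0.05 e at the reactant end of the path and C1 with a charge of -0.12 e at the transition state. One end of the new bond has C9 with a charge of -0.18 e at the reactant end of the path beside C9 with a charge of -0.14 e at the transition state. The other end has C7 with a charge of -0.21 e at the reactant end of the path beside C7 with a charge of -0.18 e at the transition state.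

How far have the bonds come at the saddle point? The two drawn changes stand at C9-C7 with a bond order of 0.32 and O3-C1 with a bond order of 0.53. The enol ether part of the ring has C4-O3 with a bond order of 1.35 and C9-C4 with a bond order of 1.47. The propargyl part has C1-C2 with a bond order of 1.35 and C2-C7 with a bond order of 2.45. The path has a single stage. C9-C7 has covered 33% of the way to its product bond order at the transition state. O3-C1 has covered 45% of the way to its product bond order. On average the two forming and breaking bonds stand at 39% of their change in bond order. The two bonds come with a synchronicity of 0.85 at the transition state. The blind forecast that the transition state would be central does not hold: the saddle point is early.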